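Start with what sits on the reacting atoms in `C1CC[S:8]C1.C=CC[CH2:4][Br:9]>>C=CC[CH2:4][S+:8]1CCCC1.[Br-:9]`. Look at the ring in `C1CC[S:8]C1`: five atoms, four of them carbon, with S8 between two methylene groups. C4 in `C=CC[CH2:4][Br:9]` is a methylene carbon carrying Br9 on one side and, on the other, a chain of three carbons that ends in a carbon-carbon double bond. That double bond stands unchanged on both sides of the arrow. Which bonds must change? S8-C4 forms and C4-Br9 breaks. On the right you see a sulfur with three carbon neighbours and a positive charge, beside a bromide anion.

As drawn, from left to right, this step is a bimolecular alkylation of a sulfide by an alkyl halide to a sulfonium salt.

With these structures alone, what would you expect? Here is what a forecaster reasoned. The forecaster reasoned that C4 was a primary carbon open to attack from the side opposite Br9. It reasoned that the ring sulfur was a soft nucleophile that would reach C4 easily. The forecaster expected bromide to be a good leaving group. It expected a barrier typical of a neutral nucleophile attacking a primary alkyl bromide in a polar medium. The forecaster argued that the stretching of the long, soft C4-Br9 should start first, so it expected C4-Br9 to change before S8-C4. It reasoned that the charged products would lie above the neutral complex, so the transition state should be late. The forecaster expected one stage, with no hidden intermediate.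

Now you can follow the path. One convention comes with it: energies are given in electronic energy at B3LYP-D3(BJ)/ma-def2-SVP (with p functions on hydrogen) in a conductor-like polarizable continuum model of acetonitrile, unless something else is named, and a barrier is counted from the complex of the two partners; the geometries were optimised in that medium too. Charges are IAO charges and bond orders are Wiberg bond orders in the IAO basis.

Fix your eye on S8-C4 and C4-Br9: 23% into the stretch of the path in which the bonds change, the electronic energy at B3LYP-D3(BJ)/ma-def2-SVP (with p functions on hydrogen) in a conductor-like polarizable continuum model of acetonitrile stands at 12.8 kcal/mol above the complex of the two partners; S8-C4 is 2.77 Å long (bond order 0.14), C4-Br9 is 2.31 Å long (0.72).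

Where does the transition state lie? The transition state lies at 45% of the stretch of the path in which the bonds change.

How high is that point? The calculation gives a barrier of 20.9 kcal/mol in electronic energy above the complex of the two partners at ωB97M-V/def2-TZVP//B3LYP-D3(BJ)/ma-def2-SVP (with p functions on hydrogen) in a conductor-like polarizable continuum model of acetonitrile. Beside it stands a barrier of 15.7 kcal/mol in electronic energy above the complex of the two partners at B3LYP-D3(BJ)/ma-def2-SVP (with p functions on hydrogen) in a conductor-like polarizable continuum model of acetonitrile. The blind forecast of 22.0 kcal/mol for the barrier in electronic energy above the complex of the two partners at B3LYP-D3(BJ)/ma-def2-SVP (with p functions on hydrogen) in a conductor-like polarizable continuum model of acetonitrile came out 6.3 kcal/mol too high.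

Now its place on the way: the blind forecast that the transition state would be late does not hold: judged by how far the bond changes have come at the transition state, 44% on average (under 40% early, over 60% late), the transition state is central; the per cent of the stretch says where it lies on the way, which is another measure. The blind forecast that C4-Br9 would change before S8-C4 along the path has the numbers leaning in its favour: the bond orders put C4-Br9 ahead, though not by enough on every measure for a firm call. And the shape of the whole path? The forecast that the path would run in one stage holds: the path runs in one stage.

Look once more at C4-Br9 and S8-C4: 73% into the stretch of the path in which the bonds change, the electronic energy at B3LYP-D3(BJ)/ma-def2-SVP (with p functions on hydrogen) in a conductor-like polarizable continuum model of acetonitrile stands at 10.1 kcal/mol above the complex of the two partners; S8-C4 is 2.25 Å long (bond order 0.68), C4-Br9 is 2.78 Å long (0.16).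

The point at 73% of that stretch is not the path's end: its energy stands 20.4 kcal/mol above the minimum at the product end of the path. For the step you get a reaction energy in electronic energy between the minima at the two ends of the path at B3LYP-D3(BJ)/ma-def2-SVP (with p functions on hydrogen) in a conductor-like polarizable continuum model of acetonitrile that comes to -10.3 kcal/mol. The forecast that the charged products would lie above the neutral complex does not hold at this level.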